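The case under discussion is drawn as `C1CC1[C@H]1C[C@H:7]2[CH:3]=[N:9][C@@H:2]1[N:8]=[N:4]2>>C1CC1[C@H]1C[CH:7]=[CH:3][N:9]=[CH:2]1.[N:4]#[N:8]`. On the left stands a bicycle, and the labels show what sits on each reacting atom. C2 is bonded to N9, to N8 and to the ring carbon that bears the cyclopropyl group. C7 is bonded to C3, to N4 and to a methylene carbon. C3 and N9 are joined by a double bond, and this imine unit links C7 to C2 as one bridge. N8 and N4 are also joined by a double bond, and this azo unit spans the same two bridgehead carbons as a second bridge. The third bridge consists of the methylene carbon and the carbon that bears the cyclopropyl group. That carbon stands next to C2, and the methylene carbon stands next to C7. The cyclopropyl group itself sits on none of the labelled atoms. Each of the three bridges holds two atoms.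

On the right stand two molecules. One is `[N:4]#[N:8]`, dinitrogen, built from N4 and N8. The other is `[CH:7]1=[CH:3][N:9]=[CH:2][C@@H](C2CC2)C1`, a six-membered ring that still carries the cyclopropyl group. A comparison of the two sides shows what has to happen. C7-N4 and N8-C2 break. C7-C3 rises to a double bond, C2-N9 rises to a double bond, and N9-C3 drops to a single bond. N4-N8 goes from the double bond of the azo unit to the triple bond of dinitrogen.

As drawn, from left to right, this step is a retro-Diels-Alder loss of dinitrogen from the bicyclic adduct of an azine and an alkene.

From these structures alone, the reaction would be expected to run downhill as dinitrogen leaves. The forecaster reasoned that the electrons would reorganise through a single transition state, and it concluded that no intermediate would appear on a path of one stage. The forecaster argued that the two breaking bonds would differ. It reasoned that the lone pair on N9 would push electron density toward C2 and weaken N8-C2. At C7 it expected stabilisation across C3 and N9 only once C7-N4 had stretched. The forecaster concluded that N8-C2 would lengthen first and that C7-N4 would come next within the same event. The forecaster pictured a transition state central on the path, between the reactant and the products. The forecaster reasoned that the barrier should resemble those of other bicycles that lose dinitrogen.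

Turning to the calculation, energies are given in electronic energy at B3LYP-D3(BJ)/def2-SVP in the gas phase, unless something else is named, and a barrier is counted from the minimum at the reactant end of the path. In the same way, bond orders are Wiberg bond orders in the IAO basis and charges are IAO charges. Along the path, the lengths and bond orders of C7-N4 and N8-C2 are the things to watch. 26% into the stretch of the path in which the bonds change, the electronic energy at B3LYP-D3(BJ)/def2-SVP in the gas phase stands at 7.8 kcal/mol above the minimum at the reactant end of the path; C7-N4 is 1.86 Å long (bond order 0.57), N8-C2 is 1.77 Å long (0.62).

The saddle point comes next. Where does the transition state lie? The transition state lies at 27% of the stretch of the path in which the bonds change. The blind forecast that the transition state would be central does not hold: judged by how far the bond changes have come, the transition state is early.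

How high is the saddle point? The calculation places there a barrier of 7.9 kcal/mol in electronic energy above the minimum at the reactant end of the path at B3LYP-D3(BJ)/def2-SVP in the gas phase. Beside it stands a barrier of 11.4 kcal/mol in electronic energy above the minimum at the reactant end of the path at ωB97M-V/def2-TZVP//B3LYP-D3(BJ)/def2-SVP in the gas phase. The blind forecast of 26.0 kcal/mol for the barrier in electronic energy above the minimum at the reactant end of the path at B3LYP-D3(BJ)/def2-SVP in the gas phase lies 18.1 kcal/mol over the calculated value.

Do the two bonds change together or one after the other? C7-N4 and N8-C2 are about equally far along at the transition state. C7-N4 reaches half of its change at 33% of the stretch of the path in which the bonds change, and N8-C2 reaches half of its change at 36% of that stretch. The blind forecast that N8-C2 would change before C7-N4 along the path stays open: the calculation does not settle it.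

Past the saddle point, the same two bonds are read again, and the energy beside them. 74% into the stretch of the path in which the bonds change, the electronic energy at B3LYP-D3(BJ)/def2-SVP in the gas phase stands at 11.7 kcal/mol below the minimum at the reactant end of the path; C7-N4 is 2.34 Å long (bond order 0.11), N8-C2 is 2.24 Å long (0.12). At 74% of that stretch the path is not yet at its end: the energy there lies 20.4 kcal/mol above the minimum at the product end of the path. The step has a reaction energy of -32.1 kcal/mol in electronic energy between the minima at the two ends of the path at B3LYP-D3(BJ)/def2-SVP in the gas phase.

How many stages does the path take? The blind forecast that the path would run in one stage holds: the path runs in one stage.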